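We begin at the reactant end of the path, before any bond has started to change, with the step as drawn: `CC(C)OC[C@@:6]1([O:4]C)[N:2]=[N:5]1>>CC(C)OC[C:6][O:4]C.[N:2]#[N:5]`. As drawn, from left to right, this step is a loss of dinitrogen from a diazirine to a carbene.

The reactant, `C[O:4][C:6]1(COC(C)C)[N:2]=[N:5]1`, holds one ring of three atoms. Its members are the carbon C6 and the two nitrogens N2 and N5. C6 is tied to each nitrogen by a single bond, and the two nitrogens are joined to each other by a double bond. Neither nitrogen carries a substituent or a hydrogen. C6 also bears no hydrogen: beyond its two ring bonds it carries two groups. One is a methoxy group, attached through O4. The other is an isopropoxymethyl group, attached through its methylene carbon; the ether oxygen of that chain stands with the methylene carbon between it and C6, and the isopropyl group lies beyond that oxygen. One oxygen therefore sits directly on the reacting carbon, and a second sits one atom removed from it. The drawing has no formal charge anywhere.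

Across the arrow, C6-N2 breaks and C6-N5 breaks in the same step. These are the two bonds lost, and the drawing has no new bond between atoms that were apart. N2-N5, drawn double in the ring, is drawn triple in the product `N#N`, dinitrogen, a separate molecule that holds both nitrogen atoms. The three-membered ring is absent from the products. The other product, `C[O:4][C:6]COC(C)C`, holds every carbon and oxygen atom of the reactant. Its C6 has two neighbours, O4 and the methylene carbon, and it is the carbene centre. O4-C6 is drawn as a single bond on both sides of the arrow. The methyl of the methoxy group and the whole of the isopropoxymethyl chain are drawn alike on both sides as well. The drawing tells the two carbon-nitrogen bonds apart by their labels alone.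

A bond's progress is the share made of its change in Wiberg bond order from end to end of the path; the energies, electronic, in the gas phase, at B3LYP-D3(BJ)/def2-SVP, count from the minimum at the reactant end of the path. 25.3 kcal/mol up to the saddle point, +0.8 kcal/mol from end to end of the path. At the saddle point C6-N2 measures 2.03 Å (bond order 0.50) and C6-N5 measures 1.73 Å (bond order 0.66). There the two breaking bonds have come 38% of their way on the mean; in its class, 54 steps computed alike, the median is 37% and eight of ten lie between 31% and 42%: this step lies inside that span. Up to a reaction energy of +2.2 kcal/mol, their median, these steps make up the half with the lower reaction energies, with saddle points at a median of 35%; the other half at 41%: in this class the bonds have come less far at the saddle points of the steps with the lower reaction energies; this step is of the half with the lower reaction energies. Three classes computed alike, in the order of their median reaction energies, each with that median and with the median of how far the bonds have come at its saddle points: an addition of a singlet carbene to an alkyne (a cyclopropene forms), 112 steps: -65.7 kcal/mol, 25%; a 6 pi electrocyclic ring closure, 176 steps: -22.7 kcal/mol, 40%; this step's class, 54 steps: +2.2 kcal/mol, 37%. On a next step of this step's class allow for 6 points to either side of the class's median: eight of ten or more of its steps lie within that; less far the lower that next step's reaction energy. With the geometries unchanged, a better level, ωB97M-V/def2-TZVP, gives this step a reaction energy of -3.3 kcal/mol. In electronic energy the step is therefore downhill, not uphill. At ωB97M-V/def2-TZVP the median reaction energy for this step's class would be about -3 kcal/mol in place of +2.2 kcal/mol, so over half of the steps counted for it are downhill, not uphill.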